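I start at the reactant end of the path. The reaction as drawn is `C[N:8]([Cl:7])[B-:9]1([CH:3]2CCCC2)OCCO1>>C[N:8]([B:9]1OCCO1)[CH:3]1CCCC1.[Cl-:7]`. I read the left side atom by atom. B9 carries the formal negative charge and has four bonds: to C3, to N8 and to two oxygens. Boron and those two oxygens close a five-membered ring. C3 belongs to a cyclopentane ring and has one hydrogen. N8 has three bonds, to a methyl group, to Cl7 and to B9. Now the right side. C3 stands on N8. N8 still holds its methyl group and B9. B9 has three bonds and no charge. The five-membered ring with the two oxygens is still there. Chlorine stands alone as chloride, with the negative charge. As drawn, from left to right, this step is a shift of carbon from boron to nitrogen with loss of chloride.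

I write down what has to happen. C3-N8 forms. C3-B9 breaks. N8-Cl7 breaks. So one bond forms and two break. C3 has to pass from B9 to N8, and Cl7 has to leave N8. Now I want numbers for these three bonds. What follows is electronic energy at B3LYP-D3(BJ)/ma-def2-SVP (with p functions on hydrogen) in a conductor-like polarizable continuum model of tetrahydrofuran, with each barrier counted from the minimum at the reactant end of the path, wherever nothing else is named; the geometries were optimised in that medium too. The bond orders are of Wiberg's kind, in the IAO basis.

I fix on N8 and its bond to Cl7, then on C3 with its bonds to N8 and B9. The point at 30% of the stretch of the path in which the bonds change has an electronic energy at B3LYP-D3(BJ)/ma-def2-SVP (with p functions on hydrogen) in a conductor-like polarizable continuum model of tetrahydrofuran of 8.2 kcal/mol above the minimum at the reactant end of the path, with 2.32 Å for C3-N8 (bond order 0.23), 1.78 Å for C3-B9 (0.61), 2.39 Å for N8-Cl7 (0.38). Where does the transition state lie? 30% of the stretch of the path in which the bonds change lies before the transition state. How high does the path reach? It has a barrier that comes to 8.2 kcal/mol in electronic energy above the minimum at the reactant end of the path at B3LYP-D3(BJ)/ma-def2-SVP (with p functions on hydrogen) in a conductor-like polarizable continuum model of tetrahydrofuran. Beside it stands a barrier that comes to 18.6 kcal/mol in electronic energy above the minimum at the reactant end of the path at ωB97M-V/def2-TZVP//B3LYP-D3(BJ)/ma-def2-SVP (with p functions on hydrogen) in a conductor-like polarizable continuum model of tetrahydrofuran.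

How far have the bonds moved at the transition state? At the transition state the three forming and breaking bonds stand, on average, at 37% of their change in bond order; under 40% counts as early and over 60% as late, so it is early; the per cent of the stretch measures something else, the place on the way. Which has moved further there, N8-Cl7 or the other two? At the transition state, C3-N8 is less advanced than N8-Cl7, and at the transition state, N8-Cl7 is further along than C3-B9. Do the three bonds change together or one after the other? Along the path N8-Cl7 changes before C3-N8, and along the path C3-B9 lags behind N8-Cl7. The path runs in one stage. At what place does each bond stand midway through its change? N8-Cl7 is half changed at 26% of the stretch of the path in which the bonds change, C3-B9 is half changed at 44% of that stretch, and C3-N8 is half changed at 52% of that stretch.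

I go on along the path and look again at C3-N8, C3-B9 and N8-Cl7. The point at 97% of the stretch of the path in which the bonds change has an electronic energy at B3LYP-D3(BJ)/ma-def2-SVP (with p functions on hydrogen) in a conductor-like polarizable continuum model of tetrahydrofuran of 40.9 kcal/mol below the minimum at the reactant end of the path, with 1.58 Å for C3-N8 (bond order 0.89), 2.20 Å for C3-B9 (0.07), 3.15 Å for N8-Cl7 (0.01). The point at 97% of that stretch is not the path's end: its energy stands 36.3 kcal/mol above the minimum at the product end of the path. The step has a reaction energy that comes to -77.2 kcal/mol in electronic energy between the minima at the two ends of the path at B3LYP-D3(BJ)/ma-def2-SVP (with p functions on hydrogen) in a conductor-like polarizable continuum model of tetrahydrofuran. On the same geometries the more reliable ωB97M-V/def2-TZVP gives this step a reaction energy of -69.1 kcal/mol.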